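`C[C:4](C)=[S+:2][O-:5].O=C/[CH:9]=[CH:7]/c1ccco1`

Start with what sits where. On one partner, C4 carries two methyl groups and is double-bonded to S2, which bears a positive charge, and S2 holds O5, which bears a negative one. On the other, C9 and C7 share a double bond, with an aldehyde group on C9 and a furan ring on C7.

The reaction as drawn is `C[C:4](C)=[S+:2][O-:5].O=C/[CH:9]=[CH:7]/c1ccco1>>C[C:4]1(C)[S:2][O:5][C@@H:7](c2ccco2)[C@@H:9]1C=O`.

As drawn, from left to right, this step is a 1,3-dipolar cycloaddition of a sulfine (a thiocarbonyl oxide) to an alkene.

Two bonds form, C4-C9 and O5-C7, and a five-membered ring of C4, S2, O5, C7 and C9 closes. C4-S2 and C9-C7 each drop to a single bond.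

The forecaster reasoned that the two methyl groups make C4 electron rich and nucleophilic, which is probably mistaken, as the nucleophilic end of a sulfine is usually the oxygen. It reasoned that the aldehyde group pulls electron density from C9, and so mistook C9 for the alkene's electrophilic end, which is really C7; on that premise, the pairing of C4 and C9 should be a good one. The forecaster expected the methyl groups to push the barrier up somewhat, but it expected this supposedly good electronic match to keep the barrier in check. For the overall energy, two new sigma bonds should replace two weak pi bonds, and the new ring should cost little. The forecaster expected a clearly downhill step, but it thought the weak sulfur-oxygen single bond would limit the gain.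

For the numbers that come next, the level is ωB97M-V/def2-TZVP//B3LYP-D3(BJ)/def2-SVP in the gas phase and the energies are given in electronic energy, unless something else is named; a barrier is counted from the separated molecules. For the exo transition state, with the aldehyde's carbonyl group s-trans to the reacting double bond beside it, the calculation finds a barrier in electronic energy above the separated molecules at ωB97M-V/def2-TZVP//B3LYP-D3(BJ)/def2-SVP in the gas phase that comes to 21.2 kcal/mol. The blind forecast of 13.0 kcal/mol for the barrier in electronic energy above the separated molecules at ωB97M-V/def2-TZVP//B3LYP-D3(BJ)/def2-SVP in the gas phase came out 8.2 kcal/mol too low.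

Now the same saddle point in other kinds of energy. With zero-point energy included, the figure is a barrier in electronic energy with zero-point energy above the separated molecules at ωB97M-V/def2-TZVP//B3LYP-D3(BJ)/def2-SVP in the gas phase that comes to 22.7 kcal/mol. Enthalpy gives a barrier in enthalpy above the separated molecules at ωB97M-V/def2-TZVP//B3LYP-D3(BJ)/def2-SVP in the gas phase that comes to 21.9 kcal/mol. Next comes a barrier in free energy (harmonic, 1 atm) above the separated molecules at ωB97M-V/def2-TZVP//B3LYP-D3(BJ)/def2-SVP in the gas phase that comes to 36.6 kcal/mol.

The treatment of low modes after Grimme gives each vibration an entropy between that of a harmonic oscillator and that of a free rotor, the softer the vibration the closer to the rotor, while zero-point energy and enthalpy stay harmonic. Treated that way, the saddle point shows a barrier in free energy (low modes after Grimme, 1 atm) above the separated molecules at ωB97M-V/def2-TZVP//B3LYP-D3(BJ)/def2-SVP in the gas phase that comes to 37.2 kcal/mol. Switching the standard state, the harmonic figure becomes a barrier in free energy (harmonic, 1 M) above the separated molecules at ωB97M-V/def2-TZVP//B3LYP-D3(BJ)/def2-SVP in the gas phase that comes to 34.7 kcal/mol. The low-mode treatment on that same standard state yields a barrier in free energy (low modes after Grimme, 1 M) above the separated molecules at ωB97M-V/def2-TZVP//B3LYP-D3(BJ)/def2-SVP in the gas phase that comes to 35.3 kcal/mol.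

The step ends in a -15.2 kcal/mol reaction energy in electronic energy between the minima at the two ends of the path at ωB97M-V/def2-TZVP//B3LYP-D3(BJ)/def2-SVP in the gas phase. Beside it stands a -14.6 kcal/mol reaction energy in electronic energy between the minima at the two ends of the path at B3LYP-D3(BJ)/def2-SVP in the gas phase. The step also shows a -22.3 kcal/mol reaction energy in electronic energy between the separate, relaxed molecules of the two sides at ωB97M-V/def2-TZVP//B3LYP-D3(BJ)/def2-SVP in the gas phase. The blind forecast of -22.0 kcal/mol for the reaction energy in electronic energy between the separate, relaxed molecules of the two sides at ωB97M-V/def2-TZVP//B3LYP-D3(BJ)/def2-SVP in the gas phase came out 0.3 kcal/mol too high, which counts as a hit.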